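On the left of this drawing two methoxy groups sit on the ring alkene, and a furan ring sits on the ring carbon next to the carbonyl group: `CO[C:9]1=[C:5](OC)[C@H:1](c2ccoc2)[C:2]1=O>>CO[C:9](/[C:5](OC)=[CH:1]\c1ccoc1)=[C:2]=O`. As drawn, from left to right, this step is an electrocyclic ring opening of a cyclobutenone to a vinylketene. The reactant has a four-membered ring of carbon atoms: C1, C2, C5 and C9. C2 is the carbonyl carbon, bonded to C1 and to C9. C9 and C5 are the two alkene carbons, joined by a double bond, and each carries one methoxy group through its oxygen. C1 lies between C5 and C2 and is the one saturated carbon of the ring. It bears a hydrogen and the furan ring, and it is the stereocentre of the drawing. The furan is attached through a carbon one atom removed from the furan oxygen, and none of its atoms carries a label. One end of the bond that breaks is therefore the carbonyl carbon, and the other end is the carbon with the furan on it. Each of these two ends has a methoxy-bearing carbon as its neighbour in the ring: C9 beside C2, and C5 beside C1. One bond breaks, and that is C2-C1. Three other bonds change order. C2-C9 rises to a double bond, C5-C1 rises to a double bond, and C9-C5 drops to a single bond. In the product the four-membered ring is gone, and the chain is open. C2 now bears two double bonds, one to C9 and one to its oxygen. C9 and C5 each keep their methoxy group, and C1 is an alkene carbon with its hydrogen and the furan, with the stereocentre gone. Both barriers are electronic energies in the gas phase, counted from the minimum at the reactant end of the path, on geometries from B3LYP-D3(BJ)/def2-SVP. At B3LYP/def2-SVP this step's barrier is 27.7 kcal/mol, at B3LYP-D3(BJ)/def2-SVP 25.9 kcal/mol: a move by -1.8 kcal/mol. Among the 91 steps of its class computed alike the median move is -0.6 kcal/mol; between -1.0 kcal/mol and -0.3 kcal/mol lie eight of ten: this step lies under the lower end of that span. The barrier at B3LYP/def2-SVP with the class's median added came within 0.4 kcal/mol of the barrier at B3LYP-D3(BJ)/def2-SVP in eight of ten or more of these steps: allow for as much on a next step of the class. Tried on this step: 27.1 kcal/mol expected, 25.9 kcal/mol found at B3LYP-D3(BJ)/def2-SVP: off by 1.2 kcal/mol, outside the allowance.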